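Which bonds are made and broken in `CC/[CH:2]=[N+:3](/C)[O-:6].C[C:1]#[C:8]Br>>CC[C@H:2]1[N:3](C)[O:6][C:8](Br)=[C:1]1C`?

Two bonds have to be made, C2-C1 and O6-C8, while C2-N3 drops to a single bond and C1-C8 drops to a double bond. As drawn, from left to right, this step is a 1,3-dipolar cycloaddition of a nitrone to an alkyne.

Let us take the two molecules in turn. The nitrone `CC/[CH:2]=[N+:3](/C)[O-:6]` offers a chain of three atoms, C2, N3 and O6. C2 is its carbon end: it carries an ethyl group and one hydrogen, and it is double-bonded to N3. N3, in the middle of the chain, carries a methyl group and a formal positive charge, and it takes on no new bond in this step. O6 is the other end of the chain: it is bonded to N3 alone and carries a formal negative charge.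

The alkyne `C[C:1]#[C:8]Br` offers two atoms, C1 and C8, joined by a triple bond. C1 carries a methyl group and C8 carries a bromine atom, and neither bears a hydrogen.

The labels tell us which end meets which. The ethyl-bearing carbon of the nitrone meets the methyl-bearing carbon of the alkyne, and the oxygen meets the bromine-bearing carbon.

What is new in the product `CC[C@H:2]1[N:3](C)[O:6][C:8](Br)=[C:1]1C` is a five-membered ring of C2, N3, O6, C8 and C1, with its one double bond between C1 and C8. C2 is now a stereocentre, drawn in one configuration, and both formal charges are gone.

On geometries from B3LYP-D3(BJ)/def2-SVP throughout: electronic energies in the gas phase, with barriers from the separated molecules. 17.6 kcal/mol at M06-2X/def2-TZVP, 15.7 kcal/mol at ωB97M-V/def2-TZVP: this step's barrier moves by -1.9 kcal/mol between the two. The class's own record, 194 steps computed alike: a median move of -1.2 kcal/mol, eight of ten from -1.9 kcal/mol to -0.8 kcal/mol: this step lies at the lower edge of that span. A next step of this class computed alike: its barrier at M06-2X/def2-TZVP plus the class's median, give or take 0.7 kcal/mol, is what to expect at ωB97M-V/def2-TZVP: it held in eight of ten or more of these steps. This step's own sum, 16.4 kcal/mol, misses its barrier at ωB97M-V/def2-TZVP by 0.7 kcal/mol: within the allowance; taken as it is, the barrier at M06-2X/def2-TZVP misses that at ωB97M-V/def2-TZVP by 1.9 kcal/mol; this step is one of the 194 steps counted.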